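The step as drawn is `N#C[C:2]1=[C:8](C#N)[C@H:9]2[CH2:11][CH2:3][C@@H:4]1[CH:7]=[C:6]2c1ccccc1F>>N#C[c:2]1[c:8](C#N)[cH:9][c:6](-c2ccccc2F)[cH:7][cH:4]1.[CH2:11]=[CH2:3]`. The step drawn here, read from left to right, is a retro-Diels-Alder loss of an alkene from a bicyclooctadiene to an arene. The bonds to be broken are C9-C11 and C4-C3, and the bonds to be made are multiple bonds between atoms already joined: C9-C8, C9-C6, C2-C4 and C4-C7 gain double-bond character, and C3-C11 rises to a double bond. C8-C2 and C7-C6 are the two double bonds of the reactant. The reactant has C4 and C9 as its bridgeheads, each bearing one hydrogen, and three bridges of two carbons link them. One bridge is C8-C2: C2 is joined to C4, C8 is joined to C9, and each of these two carbons carries a cyano group. Another bridge is C7-C6: C7 is joined to C4 and bears one hydrogen, while C6 is joined to C9 and bears a phenyl ring with a fluorine atom at an ortho position. The remaining bridge is C3-C11, two methylene carbons, with C3 joined to C4 and C11 joined to C9; the two bonds to be broken are the links between this saturated bridge and the bridgeheads. The atoms C2, C8, C9, C6, C7 and C4 make up a six-membered ring of the reactant, and this ring carries both double bonds. In the product `N#C[c:2]1[cH:4][cH:7][c:6](-c2ccccc2F)[cH:9][c:8]1C#N` that ring is a benzene ring, with cyano groups on C2 and C8, the fluorophenyl group on C6, and one hydrogen on each of C4, C7 and C9. C3 and C11 leave as ethene, `C=C`. The geometries come from B3LYP-D3(BJ)/def2-SVP; the barriers, electronic energies in the gas phase, count from the reactant at its lowest located minimum. This step's barrier reads 34.2 kcal/mol at M06-2X/def2-TZVP and 37.3 kcal/mol at ωB97M-V/def2-TZVP, a move by +3.1 kcal/mol. Its class, 111 steps computed alike, has a median of +3.2 kcal/mol for that change, with eight of ten from +2.9 kcal/mol to +3.6 kcal/mol: this step lies inside that span. For a next step of this class computed alike: add the class's median to the barrier at M06-2X/def2-TZVP and allow for 0.4 kcal/mol: in eight of ten or more of these steps the sum lay that near the barrier at ωB97M-V/def2-TZVP. For this step the sum is 37.4 kcal/mol and the barrier at ωB97M-V/def2-TZVP 37.3 kcal/mol: 0.1 kcal/mol apart, within the allowance; taken as it is, the barrier at M06-2X/def2-TZVP misses that at ωB97M-V/def2-TZVP by 3.1 kcal/mol; this step is one of the 111 steps counted.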